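`[Pd:4](<-[P:2](C)(C)C)([Cl:5])[C@@H:3](C(=O)OC)[CH2:1]c1c(n(ncc1Br)Cc1ccccc1)=O`

Next to Pd4 we read the carbon C3, which carries a methyl ester, and one bond further out lies C1, which carries H1 and a pyridazinone ring; the ring carbon bonded to C1 has a carbonyl carbon on one side and a bromine-bearing carbon on the other, and a benzyl group sits on a ring nitrogen: `[Pd:4](<-[P:2](C)(C)C)([Cl:5])[C@@H:3](C(=O)OC)[CH2:1]c1c(n(ncc1Br)Cc1ccccc1)=O>>[PdH:4]<-1(<-[CH:3](C(=O)OC)=[CH:1]1c1c(=O)n(ncc1Br)Cc1ccccc1)([Cl:5])<-[P:2](C)(C)C`. The step is the loss of a beta hydrogen from a palladium alkyl to the metal. We finish the inventory of the metal. In the starting complex Pd4 holds trimethylphosphine and chloride. Geometries and energies were produced by the neural network potential OrbMol v2. Now we pick out the atoms that travel. By the drawing, Pd4-H1 forms, and C1-H1 breaks; C1 joins Pd4 as part of the bound alkene. On the right of the drawing, C3 and C1 both lean on Pd4, while the ester and the ring each stay on their own carbon. An arrow shows a ligand atom that lends electrons to the metal, and neighbouring carbons with arrows are held side-on as one unit. The drawing leaves us three questions on the board. Does H1 touch the metal before the step begins? It is not drawn, but at the start H1 and C1 are already held by Pd4, an agostic contact. Which neighbours face each other on Pd4, and did other arrangements enter the calculation? At the start C3 stands across Pd4 from P2, at the end the former H1 from Cl5; forms with the ligands rearranged were left out. How do the ester and the ring lie about the new double bond? At the end the two groups on the bound alkene stand on opposite sides of the double bond. We walk the three points along the travelling hydrogen first. In the first minimum C1-H1 is 1.20 Å, at the transition state 1.64 Å, and Pd4-H1 passes from 1.56 Å in the transition structure to 1.54 Å in the second minimum. Then we turn to the carbons that hold the metal. Pd4-C1 is 2.27 Å in the first minimum and 2.22 Å at the saddle. Pd4-C3 stands at 2.15 Å at the transition state, against 2.05 Å in the first minimum and 2.29 Å in the second minimum. In the first minimum C3-C1 is 1.49 Å, at the saddle point 1.41 Å, in the second minimum 1.36 Å. Last come the two ligands that stay on the metal throughout. Pd4-Cl5 is 2.31 Å in the first minimum, 2.35 Å in the transition state and 2.40 Å in the second minimum, and Pd4-P2 is 2.32 Å in the first minimum, 2.27 Å in the transition state and 2.23 Å in the second minimum. OrbMol v2 imitates ωB97M-V/def2-TZVPD; a small network trained at that level on similar steps corrected the electronic energies. With the shapes on the board, we turn to the energies. Gas-phase electronic energy is meant, measured from the starting form, unless noted. We write down a 2.0 kcal/mol barrier in electronic energy. The barrier is that of one starting conformer. The second minimum sits 2.8 kcal/mol below the first in electronic energy. Both directions now stand side by side. One barrier of the step, forward or back, is near the error of the method. Zero-point energy is missing from the electronic energies, while a hydrogen moves in this step. Thermal terms come from the uncorrected potential. Over in free energies, we write 1.1 kcal/mol as the free energy of activation at 298 K and one atmosphere (low modes after Grimme), and the free energy of the step at 298 K comes to -3.3 kcal/mol.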